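`[H]/[O+:6]=[C-:3]\[CH:1](C(N)=O)[CH2:5]C`

Next to the reacting carbon C3 sits C1, which carries a primary amide group, one hydrogen and an ethyl group, in the step `[H]/[O+:6]=[C-:3]\[CH:1](C(N)=O)[CH2:5]C>>C[CH2:5]/[C:3]([OH:6])=[CH:1]/C(N)=O`. Sorted by what happens to the bonds, this step stands with steps that start from one molecule, from a public data set, recomputed alike, in which likewise a carbon-carbon bond forms, a carbon-carbon bond breaks, a carbon-carbon single bond becomes a double bond and a carbon-oxygen double bond becomes a single bond. Of a structure only the changing bonds, and which of them have an atom in common, decide on membership; 10 non-hydrogen atoms is the largest member's size.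

The reactant is drawn with two formal charges: C3 bears a minus charge and O6, double-bonded to it, a plus charge. O6 also carries a hydrogen. C3 has two neighbours, O6 and C1, and bears no hydrogen. C5 is the methylene end of the ethyl group, joined to C1, and a methyl group lies beyond it.

The ethyl group changes carbons. C5-C3 forms and C5-C1 breaks. C3-O6 drops to a single bond and C3-C1 rises to a double bond. At the saddle point C1, C3 and C5 make a three-membered ring, and O6 lies outside it. In the product, C3 bears the ethyl group and a hydroxyl group on its double bond to C1, and C1 bears a hydrogen and the amide group. Both formal charges are gone.

Barriers from the minimum at the reactant end of the path, in electronic energy, in the gas phase, on geometries optimised at B3LYP-D3(BJ)/def2-SVP. 34.6 kcal/mol at B3LYP/def2-SVP, 35.1 kcal/mol at B3LYP-D3(BJ)/def2-SVP: this step's barrier moves by +0.5 kcal/mol between the two. In its class, 62 steps computed alike, the same change comes to +0.1 kcal/mol in the median and to between -0.1 kcal/mol and +0.5 kcal/mol in eight of ten: this step lies at the upper edge of that span. +0.1 kcal/mol: so small is the class's median move between B3LYP/def2-SVP and B3LYP-D3(BJ)/def2-SVP; for a next step of this class computed alike the allowance is what matters, 0.4 kcal/mol around the barrier at B3LYP/def2-SVP with the median added; eight of ten or more of the counted steps lay inside. Left as it stands, this step's 34.6 kcal/mol at B3LYP/def2-SVP lies 0.5 kcal/mol from its barrier at B3LYP-D3(BJ)/def2-SVP; the class's median added gives a sum of 34.7 kcal/mol, 0.4 kcal/mol away: within the allowance. This step is itself among the 62 steps counted.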